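How high is the barrier of the step `COC(=O)[N-:3]/[N+:1](C)=[N:9]/C.CC(=O)O[CH:7]=[CH2:4]>>COC(=O)[N:3]1[N:1](C)[N:9](C)[C@@H:7](OC(C)=O)[CH2:4]1`, and on what choices does the quoted number depend?

N3 carries the formal negative charge and bears the methoxycarbonyl group, the central N1 carries the formal positive charge and a methyl group, and N9 bears a second methyl group. On the alkene, C7 bears the acetoxy group and C4 is a methylene end. As drawn, from left to right, this step is a 1,3-dipolar cycloaddition of an azimine to an alkene. The new bonds N9-C7 and N3-C4 close a ring of five atoms, C7-C4 drops to a single bond, and N9-N1 drops to a single bond. The transition state in question is the exo one, with the acetoxy group as the reference.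

The forecaster reasoned that the acetoxy oxygen would stabilise positive character at C7. It reasoned that the ester group should stabilise negative character at N3. The forecaster concluded that such a polarised transition state should have a lowered barrier. The forecaster mistook the azimine, which the ester group on N3 in fact stabilises, for a rather unstabilised dipole, and reasoned that this too should keep the barrier down. For the reaction energy, the forecaster reasoned that two sigma bonds to nitrogen would replace a carbon-carbon pi bond and a weak nitrogen-nitrogen pi bond. It expected the relief of charge separation to carry the step strongly downhill. It also expected the loss of conjugation in the new ring to work against that.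

To put numbers on this, the level is ωB97M-V/def2-TZVP//B3LYP-D3(BJ)/def2-SVP in the gas phase and the energies are given in electronic energy, unless something else is named; a barrier is counted from the separated molecules. The calculation gives a 9.0 kcal/mol barrier in electronic energy above the separated molecules at ωB97M-V/def2-TZVP//B3LYP-D3(BJ)/def2-SVP in the gas phase. The blind forecast of 14.0 kcal/mol for the barrier in electronic energy above the separated molecules at ωB97M-V/def2-TZVP//B3LYP-D3(BJ)/def2-SVP in the gas phase was 5.0 kcal/mol too high.

The first correction to that figure brings a 10.6 kcal/mol barrier in electronic energy with zero-point energy above the separated molecules at ωB97M-V/def2-TZVP//B3LYP-D3(BJ)/def2-SVP in the gas phase. Next in line stands a 9.8 kcal/mol barrier in enthalpy above the separated molecules at ωB97M-V/def2-TZVP//B3LYP-D3(BJ)/def2-SVP in the gas phase. The step to free energy brings a 24.7 kcal/mol barrier in free energy (harmonic, 1 atm) above the separated molecules at ωB97M-V/def2-TZVP//B3LYP-D3(BJ)/def2-SVP in the gas phase. A different treatment of the low modes yields a 25.2 kcal/mol barrier in free energy (low modes after Grimme, 1 atm) above the separated molecules at ωB97M-V/def2-TZVP//B3LYP-D3(BJ)/def2-SVP in the gas phase. The standard state of a dissolved species is a fixed reference concentration, to which its free energy is referred. On that footing the harmonic treatment yields a 22.8 kcal/mol barrier in free energy (harmonic, 1 M) above the separated molecules at ωB97M-V/def2-TZVP//B3LYP-D3(BJ)/def2-SVP in the gas phase. The other treatment then yields a 23.3 kcal/mol barrier in free energy (low modes after Grimme, 1 M) above the separated molecules at ωB97M-V/def2-TZVP//B3LYP-D3(BJ)/def2-SVP in the gas phase.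

A second starting point is the complex that the two partners form. From there the calculation finds a 16.9 kcal/mol barrier in electronic energy above the complex of the two partners at ωB97M-V/def2-TZVP//B3LYP-D3(BJ)/def2-SVP in the gas phase. Beside it stands a 19.2 kcal/mol barrier in free energy (harmonic, 1 atm) above the complex of the two partners at ωB97M-V/def2-TZVP//B3LYP-D3(BJ)/def2-SVP in the gas phase.

The step ends with a -37.4 kcal/mol reaction energy in electronic energy between the minima at the two ends of the path at ωB97M-V/def2-TZVP//B3LYP-D3(BJ)/def2-SVP in the gas phase. A second method gives a -31.4 kcal/mol reaction energy in electronic energy between the minima at the two ends of the path at B3LYP-D3(BJ)/def2-SVP in the gas phase. The separate molecules show a -48.5 kcal/mol reaction energy in electronic energy between the separate, relaxed molecules of the two sides at ωB97M-V/def2-TZVP//B3LYP-D3(BJ)/def2-SVP in the gas phase. The blind forecast of -32.0 kcal/mol for the reaction energy in electronic energy between the separate, relaxed molecules of the two sides at ωB97M-V/def2-TZVP//B3LYP-D3(BJ)/def2-SVP in the gas phase was 16.5 kcal/mol too high.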